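`CC(=O)[CH2:9][C@H:8](C(F)(F)F)[O:5][C:3](C)=[O:7]>>CC(=O)/[CH:9]=[CH:8]/C(F)(F)F.C[C:3](=[O:5])[OH:7]`

`CC(=O)[CH2:9][C@H:8](c1ccccc1)[O:5][C:3](C)=[O:7]>>CC(=O)/[CH:9]=[CH:8]/c1ccccc1.C[C:3](=[O:5])[OH:7]`

The pair shown is made of two reactions of a single class: each time, from left to right as drawn, an ester pyrolysis (syn elimination of an acid from a carboxylic or carbonic ester).

One change only: the group on C8 is a trifluoromethyl group in the trifluoromethyl member and a phenyl group in the phenyl member. Left-hand side, in each member: one molecule, a methyl ketone whose methylene carbon C9 carries H9 and is bonded to C8. C8 carries the varied group, one hydrogen and the ester oxygen O5. O5 is bonded to the acetyl carbon C3, whose carbonyl oxygen is O7. Right-hand side, in each member: two molecules, an unsaturated ketone and acetic acid. H9, O5, C3 and O7 all belong to the acid; C8 and C9 belong to the ketone. Bond changes, the same in both members: H9-O7 is a new bond, while H9-C9 and C8-O5 are gone. C9-C8 rises to a double bond, O5-C3 rises to a double bond, and C3-O7 drops to a single bond. The stereocentre drawn at C8 on the left is gone on the right. Where the varied group sits: directly on C8 on both sides, on an atom whose bonds change, and next to C9. On the left it shares C8 with O5. On the right it stands on one end of the C9-C8 double bond, and the ketone carbonyl stands on the other end, C9.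

Neither the kind of energy nor the level changes: each number is an electronic reaction energy at B3LYP-D3(BJ)/def2-SVP; reactants and products keep their gas-phase structures, and the solvent model is applied to these in a single-point calculation; right-hand side less left-hand side, taken between the separate, relaxed molecules of the two sides: that is either member's reaction energy; lower means more negative or less positive, and a lower member is named only where the two differ by more than 1.0 kcal/mol.

In the gas phase the reaction energy of the trifluoromethyl member is 20.3 kcal/mol and that of the phenyl member 13.7 kcal/mol; the two differ by 6.6 kcal/mol, with the phenyl member the lower.

The reaction energies in a conductor-like polarizable continuum model of acetonitrile are 18.1 kcal/mol (the trifluoromethyl member) and 9.5 kcal/mol (the phenyl member): a difference of 8.6 kcal/mol, and the phenyl member lies lower.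

Run the phenyl member's reaction forwards and the trifluoromethyl member's backwards, on paper: the energy of that exchange is the phenyl member's reaction energy less the trifluoromethyl member's.

The step from the gas phase to the conductor-like model of acetonitrile changes the reaction energy of the trifluoromethyl member by -2.2 kcal/mol and that of the phenyl member by -4.2 kcal/mol; the difference reads -6.6 kcal/mol in the gas phase and -8.6 kcal/mol in the conductor-like model of acetonitrile and so changes by 2.0 kcal/mol.

Within the class (204 counted pairs from 220 reactions), this change of medium shifts a reaction energy by 2.9 kcal/mol and the difference within a pair by 0.4 kcal/mol, median sizes; in eight pairs out of ten the difference changes by at most 0.7 kcal/mol; for the 128 pairs that can be ranked in the gas phase, the ranking in the conductor-like model of acetonitrile is the same in 115, reversed in none and too close to call in 13; the pairs counted for the class include this pair.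

Given a further pair from this class, the difference in the conductor-like model of acetonitrile can be put equal to the one in the gas phase, a rule that is off by 0.7 kcal/mol or less eight times out of ten; the ranking is kept in 115 of 128 ranked pairs; for a single reaction energy the median shift is 2.9 kcal/mol: at least twice a difference's 0.4 kcal/mol; whether the continuum model is right in itself, these counts do not say.

Carried over unchanged, this pair's difference would be off by 2.0 kcal/mol, outside the 0.7 kcal/mol allowed; the phenyl member stays the lower member, in the gas phase and in the conductor-like model of acetonitrile.

How often such an estimate holds was counted on some computed cases of the class; for further cases it may hold less often.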